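`N#C[C:8]#[N+:6][O-:3].CC(=O)/[CH:2]=[CH:4]/C(F)(F)F`

Bonds to keep straight for this step: C8-C4 forms and O3-C2 forms. Nothing is marked as breaking. In the drawn structures C8-N6 drops to a double bond, and C4-C2 drops to a single bond.

The whole reaction with labels is `N#C[C:8]#[N+:6][O-:3].CC(=O)/[CH:2]=[CH:4]/C(F)(F)F>>CC(=O)[C@H:2]1[O:3][N:6]=[C:8](C#N)[C@@H:4]1C(F)(F)F`. One reactant is `N#C[C:8]#[N+:6][O-:3]`. It carries a cyano group on C8, a formal positive charge on N6 and a formal negative charge on O3. The other reactant is `CC(=O)/[CH:2]=[CH:4]/C(F)(F)F`. Its alkene carbon C2 bears the acetyl group and C4 bears the trifluoromethyl group. In the product `CC(=O)[C@H:2]1[O:3][N:6]=[C:8](C#N)[C@@H:4]1C(F)(F)F` the oxygen O3 is bonded to C2, the carbon with the acetyl group, and C8 is bonded to C4, the carbon with the trifluoromethyl group.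

At the saddle point the reacting atoms C8, N6, O3, C2 and C4 form a ring of five atoms, and the acetyl carbonyl group is noted as s-cis to the reacting double bond beside it. The saddle point and the minima on both sides were optimised at B3LYP-D3(BJ)/def2-SVP in the gas phase. Every other level is a single point on those geometries.

Questions for myself. How high is the barrier at the level of the geometries? What do the other two levels give for the same saddle point? How does the reaction energy come out at each? Which way does each shift go, and by how much?

Convention before any energy: unless something else is named, an energy here is an electronic energy at B3LYP-D3(BJ)/def2-SVP in the gas phase, and a barrier is counted from the separated molecules.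

Barriers come before anything else: the barrier in electronic energy above the separated molecules in the gas phase, always with the saddle point and the minima on both sides as optimised at B3LYP-D3(BJ)/def2-SVP, comes to 6.9 kcal/mol at B3LYP-D3(BJ)/def2-SVP, 14.3 kcal/mol at B3LYP/def2-SVP and 13.8 kcal/mol at ωB97X-D/def2-TZVP.

Now the reaction energies, in the same order of levels. The level of the geometries yields a reaction energy in electronic energy between the separate, relaxed molecules of the two sides at B3LYP-D3(BJ)/def2-SVP in the gas phase that comes to -41.0 kcal/mol. With the dispersion term left out there is a reaction energy in electronic energy between the separate, relaxed molecules of the two sides at B3LYP/def2-SVP//B3LYP-D3(BJ)/def2-SVP in the gas phase that comes to -34.0 kcal/mol. The third level has a reaction energy in electronic energy between the separate, relaxed molecules of the two sides at ωB97X-D/def2-TZVP//B3LYP-D3(BJ)/def2-SVP in the gas phase that comes to -44.3 kcal/mol.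

Then the shifts against the level of the geometries. For the dispersion term, at B3LYP-D3(BJ)/def2-SVP, in electronic energy, the D3(BJ) dispersion term lowers the barrier, counted from the separated molecules, by 7.4 kcal/mol. For the third level, in electronic energy in the gas phase, the change from B3LYP-D3(BJ)/def2-SVP to ωB97X-D/def2-TZVP//B3LYP-D3(BJ)/def2-SVP raises the barrier, counted from the separated molecules, by 6.9 kcal/mol.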